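The forecaster's first thought, on seeing `C[CH:8](C)[CH2:3]/[CH:1]=[C:6](/N)[C-:4]=[NH2+:2]` next to `C[CH:8](C)/[C:4](=[C:6](/N)[CH:1]=[CH2:3])[NH2:2]`, would be that we are watching an isopropyl group wander. Let us put the drawn facts on the board. C8 is the central carbon of the isopropyl group, and in the reactant it is bonded to the methylene carbon C3. In the product it is bonded to C4, the carbon drawn with the negative charge beside the positively charged N2. Between the two ends lie C1 and C6. The bond C8-C3 breaks and the bond C8-C4 forms. The drawn charges on C4 and N2 are gone in the product, which is drawn as a neutral diene carrying two amino groups.

Now the reasoning toward the numbers. The forecaster pictured C4 reaching for C8 while C3 lets go of it, with the double bonds expected to shift along the chain in one concerted event. The forecaster argued that a small cyclic arrangement with a secondary carbon bridging the ends of the chain should be costly, so that the barrier should stand above that of a hydrogen shift. Against that, the forecaster reasoned that cancelling the two formal charges would make the step strongly downhill, and that this would keep the cost in check. For the geometry, the forecaster expected both partial bonds to C8 to be stretched, with the forming one somewhat the longer. The forecaster judged that two partial bonds of like length should mean a central transition state, although it thought the exothermicity would pull toward the reactant side.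

We turn to the calculation, and we start with the geometry at the saddle point. As to how the atoms are arranged there, five of the six labelled atoms form a ring, and N2 is the one outside it. For the path as a whole, the path has a single stage, and the saddle point carries a single imaginary frequency of 573i cm-1. The bond that closes comes next on the board: the optimised structure has C8-C4 at 2.35 Å at the transition state. The forecast of 2.25 Å for C8-C4 came out 0.10 Å too short, which counts as a hit. Then we look at the bond that opens, where the same structure shows C8-C3 at 2.26 Å. On this second distance, the forecast of 2.15 Å for C8-C3 came out 0.11 Å too short, which counts as a hit.

How far along are these two bonds? A word on definitions before we write anything down: charges are IAO charges and bond orders are Wiberg bond orders in the IAO basis, at B3LYP-D3(BJ)/def2-SVP. With that settled, C8-C4 stands at 37% of its change in bond order at the transition state, and C8-C3 stands at 58% of its change in bond order. We also write down that on average the two forming and breaking bonds stand at 47% of their change in bond order. Regarding the place of the saddle point along the path, the blind forecast that the transition state would be central holds: this is a central transition state.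

The chain between the two ends is worth a line as well. We find a bond order of 1.34 for C4-C6 at the transition state and a bond order of 1.38 for C6-C1, and beside them a bond order of 1.41 for C1-C3.

That leaves the energies, and we need a convention for them: barriers are counted from the minimum at the reactant end of the path; unless something else is named they are given in electronic energy, in the gas phase, at ωB97M-V/def2-TZVP//B3LYP-D3(BJ)/def2-SVP. The two ends of the path are separated by a reaction energy of -26.4 kcal/mol in electronic energy between the minima at the two ends of the path at ωB97M-V/def2-TZVP//B3LYP-D3(BJ)/def2-SVP in the gas phase. The climb to the saddle point comes out as a 66.8 kcal/mol barrier in electronic energy above the minimum at the reactant end of the path at ωB97M-V/def2-TZVP//B3LYP-D3(BJ)/def2-SVP in the gas phase. For the height, the blind forecast of 31.0 kcal/mol for the barrier in electronic energy above the minimum at the reactant end of the path at ωB97M-V/def2-TZVP//B3LYP-D3(BJ)/def2-SVP in the gas phase came out 35.8 kcal/mol too low.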